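On the board we have `COC(=O)[c:3]1o[cH:8][cH:5][cH:7]1.CCOC[CH:2]=[O:6]>>CCOC[C@H:2]1[C@@H:8]2O[C@@:3](C(=O)OC)([CH:7]=[CH:5]2)[O:6]1`, and we start with what sits on the reacting atoms. The left partner, `COC(=O)[c:3]1[cH:7][cH:5][cH:8]o1`, is a five-membered ring with one oxygen. C3, on one side of that oxygen, carries the ester group, and C8, on its other side, carries a hydrogen. The right partner, `CCOC[CH:2]=[O:6]`, has its carbonyl carbon C2 bearing a hydrogen and the ethoxymethyl group, with O6 as the carbonyl oxygen. Across the arrow we see C8-C2 form and C3-O6 form, and the old ring oxygen then bridges C3 and C8. C5-C7 rises to a double bond, while C8-C5 and C7-C3 each drop to a single bond. C2-O6 drops to a single bond as well.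

The step drawn here, read from left to right, is a hetero-Diels-Alder reaction of a diene with a heterodienophile.

From the structures alone one would expect a hard step. The forecaster reasoned that the ring would spend its stabilisation entirely. It reasoned that the ester group would lose its conjugation at C3. The forecaster mistakenly judged that two new single bonds would repay little of the strong carbonyl pi bond, when together they are worth more than that bond alone. It also expected a poor electronic match between the two partners. The forecaster concluded that the barrier would be high. It expected a reaction energy slightly uphill, since the contact between the partners could not offset those losses.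

Now we need numbers, and with them a convention. Unless the sentence names something else, read every energy as electronic energy at ωB97M-V/def2-TZVP on geometries from B3LYP-D3(BJ)/def2-SVP in the gas phase and every barrier as measured from the separated molecules. The transition state in the calculation is endo, with the reacting atoms in a ring of six atoms. The calculation gives a 24.8 kcal/mol barrier in electronic energy above the separated molecules at ωB97M-V/def2-TZVP//B3LYP-D3(BJ)/def2-SVP in the gas phase. The blind forecast of 33.0 kcal/mol for the barrier in electronic energy above the separated molecules at ωB97M-V/def2-TZVP//B3LYP-D3(BJ)/def2-SVP in the gas phase lies 8.2 kcal/mol over the calculated value.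

From where do we count, though? The two partners also form a complex at the reactant end of the path, and from that minimum we read a 32.1 kcal/mol barrier in electronic energy above the complex of the two partners at ωB97M-V/def2-TZVP//B3LYP-D3(BJ)/def2-SVP in the gas phase.

How far apart do the two zeros lie? Counted from the complex of the two partners the barrier in electronic energy at B3LYP-D3(BJ)/def2-SVP in the gas phase is 11.1 kcal/mol higher than counted from the separated molecules. The depth of the complex is no sharp number here: in a double-zeta basis close partners borrow each other's basis functions, and that lowers both the complex and the transition state by a few kcal/mol against the separated molecules.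

Now we hold the geometries still and change the method. Side by side, the barrier in electronic energy above the separated molecules in the gas phase, always with the saddle point and the minima on both sides as optimised at B3LYP-D3(BJ)/def2-SVP, comes to 22.2 kcal/mol at B3LYP-D3(BJ)/def2-SVP, 18.8 kcal/mol at PBE0-D3(BJ)/def2-SVP, 23.4 kcal/mol at ωB97X-D/def2-SVP and 24.8 kcal/mol at ωB97M-V/def2-TZVP. Taking the shifts one at a time, from B3LYP-D3(BJ)/def2-SVP to PBE0-D3(BJ)/def2-SVP//B3LYP-D3(BJ)/def2-SVP the barrier, counted from the separated molecules, falls by 3.4 kcal/mol; both barriers are in electronic energy in the gas phase. In the other direction, from B3LYP-D3(BJ)/def2-SVP to ωB97X-D/def2-SVP//B3LYP-D3(BJ)/def2-SVP the barrier, counted from the separated molecules, rises by 1.2 kcal/mol; both barriers are in electronic energy in the gas phase.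

One last variation remains, and we take it in two pairs. The barrier, counted from the separated molecules, rises by 2.3 kcal/mol on the way from the gas phase into a conductor-like polarizable continuum model of acetonitrile, at B3LYP-D3(BJ)/def2-SVP, in electronic energy, and the barrier, counted from the separated molecules, rises by 1.7 kcal/mol on the way from the gas phase into the SMD (solvation model based on density) continuum model of acetonitrile, at B3LYP-D3(BJ)/def2-SVP, in electronic energy. For the second pair, the barrier, counted from the separated molecules, rises by 1.2 kcal/mol on the way from the gas phase into a conductor-like polarizable continuum model of toluene, at B3LYP-D3(BJ)/def2-SVP, in electronic energy, and the barrier, counted from the separated molecules, rises by 1.1 kcal/mol on the way from the gas phase into the SMD (solvation model based on density) continuum model of toluene, at B3LYP-D3(BJ)/def2-SVP, in electronic energy.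

Where does the step lead? The path ends with a reaction energy of 12.6 kcal/mol in electronic energy between the minima at the two ends of the path at ωB97M-V/def2-TZVP//B3LYP-D3(BJ)/def2-SVP in the gas phase. The same path carries a reaction energy of 21.1 kcal/mol in electronic energy between the minima at the two ends of the path at B3LYP-D3(BJ)/def2-SVP in the gas phase. The two sides show a reaction energy of 5.3 kcal/mol in electronic energy between the separate, relaxed molecules of the two sides at ωB97M-V/def2-TZVP//B3LYP-D3(BJ)/def2-SVP in the gas phase. The blind forecast of 7.0 kcal/mol for the reaction energy in electronic energy between the separate, relaxed molecules of the two sides at ωB97M-V/def2-TZVP//B3LYP-D3(BJ)/def2-SVP in the gas phase lies 1.7 kcal/mol over the calculated value and counts as a hit.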